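In the step `N[CH:1]1C[CH:2]1[NH2:5].[NH:3]=[CH2:8]>>[H]/[N:5]=[CH:2]/C[CH:1](N)[CH2:8][NH2:3]`, an amino group sits on each of the reacting ring carbons C1 and C2, and the partner is methanimine, with C8 as its methylene end and N3 as its imine nitrogen. The steps of its class are taken from two public data sets and computed anew: those in which the same pattern of bonds between the same elements forms, breaks and changes in order.

The diamine `N[CH:1]1C[CH:2]1[NH2:5]` is a three-membered ring of C1, C2 and one unlabelled methylene carbon, which lies outside the set of reacting atoms. The amino group on C2 has N5 as its nitrogen, which carries two hydrogens, one of them H5. The amino group on C1 carries no label, and none of its bonds changes. C1 and C2 each carry one hydrogen. In methanimine `[CH2:8]=[NH:3]`, C8 carries two hydrogens and N3 carries one, and a double bond joins the two atoms.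

Two bonds form and two break. C1-C2 breaks, which opens the three-membered ring, and C1-C8 forms, which joins the two molecules through carbon. N5-H5 breaks and N3-H5 forms, which places H5 on the nitrogen of the methanimine. C2-N5 rises to a double bond, and C8-N3 drops to a single bond. At the saddle point the reacting atoms form a ring of six atoms, running through C1, C2, N5, H5, N3 and C8 and closing back on C1.

The product `[H]/[N:5]=[CH:2]/C[CH:1](N)[CH2:8][NH2:3]` is an open chain with two new bonds, C1-C8 and N3-H5. C2 is now an imine carbon, N5 bears one hydrogen, and N3 is a primary amino group on C8.

The geometries come from B3LYP-D3(BJ)/def2-SVP; the barriers, electronic energies in the gas phase, count from the separated molecules. From B3LYP/def2-SVP to B3LYP-D3(BJ)/def2-SVP this step's barrier goes from 38.7 kcal/mol to 32.3 kcal/mol: by -6.4 kcal/mol. Of its class 88 steps are computed alike: for them that move has a median of -7.2 kcal/mol, and eight of ten lie between -8.4 kcal/mol and -5.7 kcal/mol: this step lies inside that span. Add the class's median to a barrier at B3LYP/def2-SVP: in eight of ten or more of these steps the sum lay within 1.5 kcal/mol of the barrier at B3LYP-D3(BJ)/def2-SVP; on a next step of the class allow for as much. For this step the sum is 31.5 kcal/mol and the barrier at B3LYP-D3(BJ)/def2-SVP 32.3 kcal/mol: 0.8 kcal/mol apart, within the allowance; taken as it is, the barrier at B3LYP/def2-SVP misses that at B3LYP-D3(BJ)/def2-SVP by 6.4 kcal/mol; this step is itself among the 88 steps counted. With the geometries unchanged, a better level, ωB97M-V/def2-TZVP, gives this step a barrier of 46.2 kcal/mol.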